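`COC(=O)[CH:7]=[N+:6]=[N-:5].CC(=O)N=[C:1]=[S:4]`

Bonds to make: C7-S4 and N5-C1, going by `COC(=O)[CH:7]=[N+:6]=[N-:5].CC(=O)N=[C:1]=[S:4]>>COC(=O)[C@@H:7]1[N:6]=[N:5]/[C:1](=N\C(C)=O)[S:4]1`. Nothing has to break outright, yet C7-N6 drops to a single bond and S4-C1 drops to a single bond. Reading the drawing: C7 carries the ester group and one hydrogen and stands at one end of the diazo chain, with N6 in the middle and N5 at the other end. N6 bears the formal plus and N5 the formal minus. C1 is the centre of the isothiocyanate group, between S4 and the nitrogen that bears the acetyl group. In the product, C7, N6, N5, C1 and S4 make a ring of five atoms with no formal charges, and C1 has a double bond to that acetyl-bearing nitrogen outside the ring. Neither carbonyl group takes part in the drawn change.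

As drawn, from left to right, this step is a 1,3-dipolar cycloaddition of a diazo compound to an isothiocyanate. This way round at the carbon-sulfur double bond is one of several ways in which these two partners could add: at either double bond of the isothiocyanate group, and either way round at each; calculation alone does not settle which way such partners take in an experiment.

Partner A is `COC(=O)[CH:7]=[N+:6]=[N-:5]`, which bears N5, N6 and C7, and partner B is `CC(=O)N=[C:1]=[S:4]`, which bears C1 and S4. So C7 has to meet S4 while N5 has to meet C1. Open points for these notes: how long are the two new bonds at the transition state, which partner gives electrons, how high is the climb, and where does the step end?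

Start with the saddle point, which comes with a single imaginary frequency of 496i cm-1. The reacting atoms form a ring of five atoms there, and the carbonyl group on C7 is s-trans, its oxygen on the side of its bond to C7 away from the double bond C7-N6. The optimised structure has 2.41 Å for C7-S4 and 1.99 Å for N5-C1 at the transition state. For comparison, the closed ring shows C7-S4 measuring 1.84 Å at the product end of the path and N5-C1 measuring 1.46 Å.

Next, how far has each bond come? The bond orders are of Wiberg's kind, in the IAO basis and the charges are IAO charges, at B3LYP-D3(BJ)/def2-SVP. The bond order of C7-S4 at the transition state, 0.39, and that of N5-C1, 0.43, are about the same. On the bonds already present in the partners, the structure carries a C7-N6 bond order of 1.30 at the transition state, an S4-C1 bond order of 1.51 and an N6-N5 bond order of 2.18. The two forming bonds have made 42% of their change in bond order on average, and at the transition state, N5-C1 and C7-S4 are about equally far along. Placing this point on the path, the transition state is central, and the path runs in one stage.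

Which way do the electrons go? Partner A has given up 0.14 e of charge at the transition state, and partner B has taken up 0.14 e of charge at the transition state. On the orbital side, the gap from the HOMO of partner A to the LUMO of partner B at B3LYP-D3(BJ)/def2-SVP, 4.9 eV, is smaller than the gap from the HOMO of partner B to the LUMO of partner A at B3LYP-D3(BJ)/def2-SVP, 5.4 eV.

Now the height of the climb. Here the level is PBE0-D3(BJ)/def2-TZVP//B3LYP-D3(BJ)/def2-SVP in the gas phase, energies are told in free energy (harmonic, 1 M) and a barrier is measured from the complex of the two partners, save where something else is named. The climb comes out as a barrier of 30.9 kcal/mol above the complex of the two partners, in free energy (harmonic, 1 M) at PBE0-D3(BJ)/def2-TZVP//B3LYP-D3(BJ)/def2-SVP in the gas phase.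

What does it cost to bend each partner into shape, and what comes back once they interact? The electronic distortion energy of partner B at B3LYP-D3(BJ)/def2-SVP in the gas phase, 19.0 kcal/mol, is smaller than that of partner A, 25.5 kcal/mol. The 25.5 kcal/mol of electronic energy to distort partner A, the 19.0 kcal/mol of electronic energy to distort partner B and the electronic interaction energy of -19.8 kcal/mol between them add up to the barrier of 24.7 kcal/mol in electronic energy above the separated molecules at B3LYP-D3(BJ)/def2-SVP in the gas phase.

Last question: where does the step end? The ring sits at a reaction energy of -0.8 kcal/mol between the minima at the two ends of the path, in free energy (harmonic, 1 M) at PBE0-D3(BJ)/def2-TZVP//B3LYP-D3(BJ)/def2-SVP in the gas phase.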